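`[H]/[N:4]=[C:9](\O)C(C)[CH:1]([OH:3])[CH:6]=C`

The bonds to be made are C9-C6 and N4-H3, and the bonds to be broken are C1-C6 and O3-H3, in the reaction as drawn: `[H]/[N:4]=[C:9](\O)C(C)[CH:1]([OH:3])[CH:6]=C>>C=[CH:6][C:9](O)(C(C)[CH:1]=[O:3])[NH2:4]`. A class means here the same pattern of bonds that form, break or change their order, between the same elements; its members are steps of two public data sets, computed anew.

What is the reactant? It is an open chain and an imidic acid. C9 carries a hydroxyl group and a double bond to N4, and N4 carries one hydrogen. From C9 the chain runs through a carbon bearing a methyl group to C1. C1 carries one hydrogen and the hydroxyl oxygen O3, whose hydrogen is H3. C1 also carries a vinyl group, attached through C6, which ends in a methylene end.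

What has to travel? Two things do. The vinyl group leaves C1 and arrives at C9, so C1-C6 breaks and C9-C6 forms. H3 leaves O3 and arrives at N4, so O3-H3 breaks and N4-H3 forms. In the same step C1-O3 rises to a double bond and C9-N4 drops to a single bond.

What is new in the product? C1 is now an aldehyde carbon, bearing one hydrogen and the double bond to O3. C9 now bears four singly bound groups: the hydroxyl group, an amino group holding H3, the vinyl group and the methyl-bearing carbon.

Which atoms stand outside the change? The methyl-bearing carbon between C1 and C9, its methyl group, the hydroxyl group on C9 and the vinyl double bond all keep their bonds as drawn.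

How are the reacting atoms arranged at the saddle point? There C9, N4, H3, O3, C1 and C6 form a ring of six atoms.

The geometries come from B3LYP-D3(BJ)/def2-SVP; the barriers, electronic energies in the gas phase, count from the minimum at the reactant end of the path. Between M06-2X/def2-TZVP and ωB97M-V/def2-TZVP this step's barrier moves by -1.0 kcal/mol: from 65.7 kcal/mol to 64.7 kcal/mol. That move has a median of -0.4 kcal/mol in its class (31 steps computed alike) and runs from -1.3 kcal/mol to +0.8 kcal/mol in eight of ten: this step lies inside that span. A small median move, -0.4 kcal/mol: what counts on a next step of this class computed alike is the allowance, 1.2 kcal/mol around the barrier at M06-2X/def2-TZVP with the median added: it held in eight of ten or more of these steps. For this step the sum is 65.3 kcal/mol and the barrier at ωB97M-V/def2-TZVP 64.7 kcal/mol: 0.6 kcal/mol apart, within the allowance; taken as it is, the barrier at M06-2X/def2-TZVP misses that at ωB97M-V/def2-TZVP by 1.0 kcal/mol; this step is one of the 31 steps counted.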